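`CS(=O)(=O)[N:3]=[N+:6]=[N-:1].C[C:9]#[C:4]c1ccco1>>CS(=O)(=O)[n:3]1[n:6][n:1][c:9](C)[c:4]1-c1ccco1`

`CS(=O)(=O)[N:3]=[N+:6]=[N-:1].C[C:9]#[C:4]c1cccc(C#N)c1>>CS(=O)(=O)[n:3]1[n:6][n:1][c:9](C)[c:4]1-c1cccc(C#N)c1`

One class holds both reactions shown: taken from left to right as drawn, either one is a 1,3-dipolar cycloaddition of an azide to an alkyne.

Both reactions start from the same azide: a chain of three nitrogens, N3, N6 and N1, with a methylsulfonyl group on N3, a formal plus charge on N6 and a formal minus charge on N1. The partner on the left-hand side is an alkyne in each case, with a methyl group on C9. In the 2-furyl member, C4 carries a furan ring; in the 3-cyanophenyl member, C4 carries a benzene ring with a cyano group. On the right-hand side, each reaction has one molecule, a five-membered triazole ring of three nitrogens and two carbons. The new bonds are N3-C4 and N1-C9, and they close that ring. The formal charges of the azide are gone, and so is the triple bond of the alkyne: its two carbons are neighbours in the ring on the right-hand side, joined by a double bond as drawn. The one changed group is the 2-furyl group of the 2-furyl member, which is the 3-cyanophenyl group of the 3-cyanophenyl member. On both sides it is bonded directly to C4, an atom with a new bond, and it stands next to C9 and N3 in the product. The cyano group sits on the benzene ring, meta to the ring carbon bonded to C4, and it touches none of the atoms whose bonds change.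

The four numbers rest on the structures optimised at B3LYP-D3(BJ)/def2-SVP; reaction energies are ranked with their signs, the more negative being the lower, and not ranked at 1.0 kcal/mol or less apart; either member's reaction energy is a difference between the separate, relaxed molecules of the two sides: right-hand side less left-hand side; neither the kind of energy nor the medium changes: each number is an electronic reaction energy in the gas phase.

The 2-furyl member's reaction energy at B3LYP-D3(BJ)/def2-SVP amounts to -66.3 kcal/mol, the 3-cyanophenyl member's to -65.0 kcal/mol: the 2-furyl member is lower in reaction energy by 1.3 kcal/mol.

At ωB97M-V/def2-TZVP the reaction energy of the 2-furyl member is -63.0 kcal/mol and that of the 3-cyanophenyl member -62.4 kcal/mol: a difference of 0.6 kcal/mol, too close to call.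

The 3-cyanophenyl member's reaction energy less the 2-furyl member's equals the energy of an exchange on paper, in which the 3-cyanophenyl member's reaction runs forwards and the 2-furyl member's backwards.

The shifts from B3LYP-D3(BJ)/def2-SVP to ωB97M-V/def2-TZVP are +3.3 kcal/mol (the 2-furyl member) and +2.6 kcal/mol (the 3-cyanophenyl member); the difference between the two changes by 0.7 kcal/mol, from +1.3 kcal/mol to +0.6 kcal/mol.

The count for this class covers 420 pairs built from 327 reactions: the median shift of a reaction energy is 0.6 kcal/mol in size, the median change of a difference 0.4 kcal/mol; eight in ten differences change by 0.8 kcal/mol or less; a lower member is named at B3LYP-D3(BJ)/def2-SVP in 264 pairs; at ωB97M-V/def2-TZVP that member stays lower in 237, gives way in none, and the call is too close in 27; this pair is part of that count.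

Looking ahead to the next pair of this class, carry the difference at B3LYP-D3(BJ)/def2-SVP over unchanged; eight times out of ten the difference at ωB97M-V/def2-TZVP lies within 0.8 kcal/mol of that; the ranking is kept in 237 of 264 ranked pairs; for a single reaction energy the median shift is 0.6 kcal/mol, above the difference's 0.4 kcal/mol yet under two times that; the accuracy of either level is not what these counts test.

This pair: a change of 0.7 kcal/mol in the difference, within the 0.8 kcal/mol that covers eight pairs in ten; and a ranking is possible at B3LYP-D3(BJ)/def2-SVP (the 2-furyl member lower) but not at ωB97M-V/def2-TZVP.

How often such an estimate holds was counted on some computed cases of the class; for further cases it may hold less often.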